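I start with what is drawn. One molecule is `Br[C:3]#[N+:6][O-:8]`. C3 carries a bromine and is joined to N6, and N6 is joined to the terminal oxygen O8. As drawn, N6 has a positive charge and O8 a negative one. The other molecule is `CN(C)C(=O)[CH:1]=[C:9](C)C`. C1 carries one hydrogen and the dimethylcarbamoyl group. C9 carries two methyl groups. C1 and C9 share the double bond.

I see two ways to join these molecules, and each gives a five-membered ring. One way is `Br[C:3]#[N+:6][O-:8].CN(C)C(=O)[CH:1]=[C:9](C)C>>CN(C)C(=O)[C@H:1]1[C:3](Br)=[N:6][O:8][C:9]1(C)C`. Here C3-C1 forms and O8-C9 forms. I name this the dimethylcarbamoyl-bearing carbon at carbon path, or the path at carbon for short. The other way is `Br[C:3]#[N+:6][O-:8].CN(C)C(=O)[CH:1]=[C:9](C)C>>CN(C)C(=O)[C@@H:1]1[O:8][N:6]=[C:3](Br)[C:9]1(C)C`. Here C3-C9 forms and O8-C1 forms. I name this the path at oxygen. On either path C1-C9 drops to a single bond, and C3-N6 drops from a triple to a double bond.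

What would one expect from the structures alone? The forecaster mistook C1 for the electron-poor end of the alkene, which in this unsaturated amide is the β carbon C9, and so reasoned that O8 would prefer C1, with C3 going to C9. On that premise, this should mean the path at oxygen. It judged that this supposed pull would be modest, since the amide group would be a weak acceptor. The forecaster argued that the bromine-bearing C3 would be badly placed at C9 with its two methyl groups. The forecaster thought that the slim O8 would sit easily at C9, and that C3 would bond readily to C1. The forecaster expected that the path forming C3-C1 and O8-C9 would have the lower barrier by a clear margin.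

What follows is electronic energy at ωB97M-V/def2-TZVP on geometries from B3LYP-D3(BJ)/def2-SVP in the gas phase, with each barrier counted from the separated molecules, wherever nothing else is named. Turning to the two barriers, the blind forecast that the dimethylcarbamoyl-bearing carbon at carbon path would have the lower barrier holds: the barrier in electronic energy above the separated molecules at ωB97M-V/def2-TZVP//B3LYP-D3(BJ)/def2-SVP in the gas phase on the dimethylcarbamoyl-bearing carbon at carbon path, 9.3 kcal/mol, is lower than that on the dimethylcarbamoyl-bearing carbon at oxygen path, 11.5 kcal/mol.

Now I walk each path to its saddle point. On both paths the reacting atoms form a ring of five atoms at the transition state, and the amide carbonyl group is s-cis to the reacting C1-C9 double bond. I also want to know how far each new bond has come. Bond orders are Wiberg bond orders in the IAO basis, at B3LYP-D3(BJ)/def2-SVP. I take the path at carbon now. It shows 2.29 Å for C3-C1 and 2.36 Å for O8-C9 at the transition state of the dimethylcarbamoyl-bearing carbon at carbon path. C3-C1 stands at 25% of its change in bond order, and O8-C9 stands at 21% of its change in bond order.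

I move to the path at oxygen. Its saddle point has 2.23 Å for C3-C9 and 2.40 Å for O8-C1 at the transition state of the dimethylcarbamoyl-bearing carbon at oxygen path. C3-C9 stands at 29% of its change in bond order, and O8-C1 stands at 21% of its change in bond order. Where do these saddle points stand along their paths? The transition state is early in both paths.

I can now commit to a result for the fork. The dimethylcarbamoyl-bearing carbon at carbon path is favoured over the dimethylcarbamoyl-bearing carbon at oxygen path, of the paths computed. I put a figure on the gap: the barrier in electronic energy above the separated molecules at ωB97M-V/def2-TZVP//B3LYP-D3(BJ)/def2-SVP in the gas phase of the dimethylcarbamoyl-bearing carbon at carbon path lies 2.2 kcal/mol below that of the dimethylcarbamoyl-bearing carbon at oxygen path. The blind forecast of 4.0 kcal/mol for the gap by which the dimethylcarbamoyl-bearing carbon at carbon path would lie below the other, both barriers taken in electronic energy above the separated molecules at ωB97M-V/def2-TZVP//B3LYP-D3(BJ)/def2-SVP in the gas phase, came out 1.8 kcal/mol too large, which counts as a hit.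

I still have the products to look at. The reaction energy in electronic energy between the separate, relaxed molecules of the two sides at ωB97M-V/def2-TZVP//B3LYP-D3(BJ)/def2-SVP in the gas phase on the dimethylcarbamoyl-bearing carbon at carbon path, -58.7 kcal/mol, is lower than that on the dimethylcarbamoyl-bearing carbon at oxygen path, -55.6 kcal/mol. One more check on the same two saddle points remains: the barrier in electronic energy above the separated molecules at B3LYP-D3(BJ)/def2-SVP in the gas phase on the dimethylcarbamoyl-bearing carbon at carbon path, 3.9 kcal/mol, is lower than that on the dimethylcarbamoyl-bearing carbon at oxygen path, 5.6 kcal/mol.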